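What the forecaster had on the desk was a pair of drawn structures, the list of bonds that change, and the question; what it lacked was any geometry, any energy, any charge from the calculation. The drawing is `CC(C)(C)[C:4]#[N+:8][CH2-:5].C[C:3]#[C:2]Br>>CC(C)(C)[C:4]1=[N:8][CH2:5][C:3](C)=[C:2]1Br`. To fix the names, partner A is `[CH2-:5][N+:8]#[C:4]C(C)(C)C`, which bears C4, C5 and N8, and partner B is `C[C:3]#[C:2]Br`, which bears C2 and C3. In partner A the methylene carbon C5 carries the formal negative charge, N8 the formal positive charge, and C4 holds the tert-butyl group. In partner B the bromine sits on C2 and the methyl group on C3. The bond C4-C2 forms and the bond C5-C3 forms, so a ring closes, and the product as drawn is a five-membered ring with one nitrogen in it.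

From these drawings the forecaster reasoned that both new bonds would be made in one transition state. It reasoned that electrons should flow from partner A into the triple bond of partner B. The forecaster thought that the bromine would polarise the alkyne and that C3 would be the carbon to accept the attack. C5 was expected to be the reactive end of partner A, and the bond from C5 to C3 was expected to be the shorter of the two at the saddle point. The forecaster argued that C4 should be the reluctant end, so the contact from C4 to C2 should still be long there. On the position of the saddle point, the forecaster reasoned that a very reactive partner A and a strong release of energy on ring closure should put the transition state near the starting side. For the height of the climb from the complex, the forecaster pictured a small penalty from the tert-butyl group and a small help from the bromine, and it guessed a value on that footing.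

Now to the optimised saddle point, beginning with the geometry. It is a true saddle point with a single imaginary frequency of 276i cm-1. Between the tert-butyl-bearing carbon and the bromine-bearing carbon the structure has a C4-C2 distance of 2.47 Å at the transition state. On that distance, the forecast of 2.50 Å for C4-C2 came out 0.03 Å too long, which counts as a hit. The other contact, from the methylene carbon to the methyl-bearing carbon, appears with a C5-C3 distance of 2.62 Å. The forecast of 2.15 Å for C5-C3 came out 0.47 Å too short. For scale, the finished ring has a C4-C2 distance of 1.49 Å at the product end of the path and a C5-C3 distance of 1.50 Å.

The next question is how much bonding these distances carry. A word on definitions: charges are IAO charges and bond orders are Wiberg bond orders in the IAO basis, at B3LYP-D3(BJ)/def2-SVP. By that count, the bond order of C4-C2 at the transition state, 0.19, and that of C5-C3, 0.16, are about the same. The old bonds can be read the same way: the alkyne shows C2-C3 with a bond order of 2.59 at the transition state, and partner A shows C5-N8 with a bond order of 1.47. As for the motion along the path, along the path C5-C3 and C4-C2 change together, and the path has a single stage. The electron count between the two molecules is also available: partner A has given up 0.15 e of charge at the transition state.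

How far along is the saddle point, then? Expressed as progress, on average the two forming bonds stand at 17% of their change in bond order at the transition state. Concerning its place on the path, the blind forecast that the transition state would be early holds: the transition state is early. The energy released on closing the ring belongs here too, and it needs a convention: unless something else is named, an energy here is an electronic energy with zero-point energy at ωB97M-V/def2-TZVP on geometries from B3LYP-D3(BJ)/def2-SVP in the gas phase, and a barrier is counted from the complex of the two partners. The ring closure comes with a -91.4 kcal/mol reaction energy in electronic energy with zero-point energy between the minima at the two ends of the path at ωB97M-V/def2-TZVP//B3LYP-D3(BJ)/def2-SVP in the gas phase.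

That leaves the height of the climb. A continuum of solvent around the molecules was tried as well: going from the gas phase to the SMD (solvation model based on density) continuum model of acetonitrile at B3LYP-D3(BJ)/def2-SVP, in electronic energy, moves the barrier, counted from the complex of the two partners, by 0.3 kcal/mol, which counts as about the same. Other functionals on the same geometry give a spread; one of them yields an 11.9 kcal/mol barrier in electronic energy with zero-point energy above the complex of the two partners at PBE0-D3(BJ)/def2-TZVP//B3LYP-D3(BJ)/def2-SVP in the gas phase. At the reference method the calculation arrives at a 14.0 kcal/mol barrier in electronic energy with zero-point energy above the complex of the two partners at ωB97M-V/def2-TZVP//B3LYP-D3(BJ)/def2-SVP in the gas phase. Against that figure, the blind forecast of 12.0 kcal/mol for the barrier in electronic energy with zero-point energy above the complex of the two partners at ωB97M-V/def2-TZVP//B3LYP-D3(BJ)/def2-SVP in the gas phase came out 2.0 kcal/mol too low, which counts as a hit.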